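The bonds that have to be broken and made can be read from the reaction as drawn, `CCC[C:4]1=[CH:6][CH2:1][O:8][C:2](=O)[CH2:3]1>>CCC[C:4]([CH:6]=[CH2:1])=[CH2:3].O=[C:2]=[O:8]`: C3-C2 breaks and C1-O8 breaks, no bond forms between atoms that were apart, and the other changes fall on bonds that already join their atoms. The step drawn here, read from left to right, is a retro-hetero-Diels-Alder loss of carbon dioxide from a 3,6-dihydro-2-pyranone to a diene.

The reactant, `CCC[C:4]1=[CH:6][CH2:1][O:8][C:2](=O)[CH2:3]1`, is a single six-membered ring, and a walk round it from the alkene passes through C4, C6, C1, O8, C2 and C3 and returns to C4. C4 and C6 share the carbon-carbon double bond of the ring. C2 is the carbonyl carbon of a cyclic ester: it carries a carbonyl oxygen outside the ring and is joined to the ring oxygen O8 inside it. C1 is a methylene group between O8 and C6, and C3 is a methylene group between C2 and C4. C6 bears one hydrogen. The one carbon chain on the ring is the propyl group on C4, and the drawn bond from that chain to C4 stands unchanged on both sides of the reaction.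

The two bonds that break are both ring bonds, one carbon-carbon and one carbon-oxygen, and they lie on either side of O8-C2. Cutting both divides the ring into two molecules. O8, C2 and the carbonyl oxygen leave as carbon dioxide, `O=[C:2]=[O:8]`, in which O8-C2 rises to a double bond, and C2 ends with a double bond to each oxygen. The four carbons C3, C4, C6 and C1 stay joined in one chain as the diene `CCC[C:4]([CH:6]=[CH2:1])=[CH2:3]`. In that chain C3-C4 rises to a double bond, C6-C1 rises to a double bond, and C4-C6 drops to a single bond. C3 and C1 are now the two methylene ends of the diene, C4 and C6 are its inner carbons, and the propyl group remains on C4, next to the methylene end C3. The question for the path is how far C3-C2 and C1-O8 have each come at the saddle point, and where this step stands among its class.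

Counted from the minimum at the reactant end of the path, the energies are electronic, at B3LYP-D3(BJ)/def2-SVP in the gas phase; how far a bond has come is measured by the share made of its change in Wiberg bond order from end to end of the path. The barrier comes to 37.1 kcal/mol, the reaction energy to +0.9 kcal/mol. At the saddle point C3-C2 measures 1.74 Å (bond order 0.64) and C1-O8 measures 2.22 Å (bond order 0.27). At the saddle point the two breaking bonds have come 52% of their way on the mean; its class, 409 steps computed alike, has a median of 53%, with eight of ten from 50% to 56%: this step lies inside that span. These steps split at their median reaction energy, -0.4 kcal/mol: the half with the lower reaction energies has its saddle points at a median of 53%, the other half at 54%: within a point of each other: in this class the two halves do not part; this step is of the half with the higher reaction energies. Its class beside two others computed alike, in the order of their median reaction energies; each gives that median and the median of how far the bonds have come at the saddle points: an addition of a singlet carbene to an alkyne (a cyclopropene forms), 45 steps: -66.8 kcal/mol, 26%; a 1,3-dipolar cycloaddition of an azide to an alkene, 434 steps: -21.0 kcal/mol, 35%; this step's class, 409 steps: -0.4 kcal/mol, 53%. Over the steps of this step's class the bond in C3-C2's place is the further along at the saddle point in 0 of every 100, the one in C1-O8's place in 100; in 0 the two are level or no call can be made; in this step C1-O8 is the further along. In this step's class the bonds have come within 3 points of the class's median in eight of ten or more of the steps: so much to allow for on a next step of the class.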